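`CS[c:9]1o[cH:5][cH:6][cH:3]1.N#C/[CH:7]=[CH:4]/C#N`

The forecaster thought first of a cycloaddition in which a five-membered oxygen ring would serve as the diene and a doubly cyano-substituted alkene as its counterpart. As drawn, the ring carbon C9 carries a methylthio group and C5 carries only hydrogen; both are joined to the ring oxygen. C7 and C4 are the two alkene carbons, each with one cyano group. Two new bonds are needed, C9-C7 and C5-C4, and the product is a bicycle bridged by the oxygen. For the names used below, partner A is `CS[c:9]1[cH:3][cH:6][cH:5]o1`, which bears C3, C5, C6 and C9, and partner B is `N#C/[CH:7]=[CH:4]/C#N`, which bears C4 and C7.

On the barrier, the forecaster reasoned that a cyclic diene of this kind would be reluctant to react. It reasoned that the methylthio group should push the diene's occupied frontier orbital up, and that the two cyano groups should pull the alkene's empty orbital down. The forecaster thought that attraction between the two pi systems would take something off a barrier counted from separated molecules. On the geometry, the forecaster argued that the substituted terminus C9 should bond more slowly than the unsubstituted C5. It reasoned that the sulfur lone pair could support positive character at C9, so that C5-C4 was expected to be the shorter of the two contacts. The forecaster assumed that the reaction would release only a small amount of energy, and it concluded that the transition state would be central.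

The geometry of the saddle point comes first. The reacting atoms form a ring of six there, and the optimised structure has C9-C7 at 2.48 Å at the transition state. On this contact, the forecast of 2.55 Å for C9-C7 is 0.07 Å longer than the calculated value and counts as a hit. The other contact involves the carbon that bears only hydrogen, and the calculation places C5-C4 at 1.85 Å. The forecast of 2.15 Å for C5-C4 is 0.30 Å longer than the calculated value. For reference, the same two bonds reach C9-C7 at 1.60 Å at the product end of the path and C5-C4 at 1.58 Å.

How far the bonding has come is a separate question from the distances. A word on definitions is needed here: the charges are IAO charges and the bond orders are of Wiberg's kind, in the IAO basis, at B3LYP-D3(BJ)/def2-SVP. By this measure, C9-C7 stands at 27% of its change in bond order at the transition state, whereas C5-C4 stands at 65% of its change in bond order. The path itself was followed in both directions from the saddle point, and along the path the bonds change in one stage. Between the two molecules charge has moved as well: partner A has given up 0.35 e of charge at the transition state. The frontier orbitals of the separate molecules give the direction in which this is read, because the gap from the HOMO of partner A to the LUMO of partner B at B3LYP-D3(BJ)/def2-SVP, 2.7 eV, is smaller than the gap from the HOMO of partner B to the LUMO of partner A at B3LYP-D3(BJ)/def2-SVP, 8.2 eV. Averaging over the new bonds, on average the two forming bonds stand at 46% of their change in bond order at the transition state. Regarding the location of the saddle point between the two ends, the blind forecast that the transition state would be central holds: the saddle point is central.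

The energies remain, and their convention is stated once: unless something else is named, an energy here is an electronic energy at B3LYP-D3(BJ)/def2-TZVP on geometries from B3LYP-D3(BJ)/def2-SVP in the gas phase, and a barrier is counted from the separated molecules. The product side is reached with a -3.3 kcal/mol reaction energy in electronic energy between the separate, relaxed molecules of the two sides at B3LYP-D3(BJ)/def2-TZVP//B3LYP-D3(BJ)/def2-SVP in the gas phase. A decomposition is available on the geometry level, where the 22.1 kcal/mol of electronic energy to distort partner A, the 18.8 kcal/mol of electronic energy to distort partner B and the electronic interaction energy of -30.4 kcal/mol between them add up to the barrier of 10.5 kcal/mol in electronic energy above the separated molecules at B3LYP-D3(BJ)/def2-SVP in the gas phase. With the triple-zeta basis the climb comes out as a 14.3 kcal/mol barrier in electronic energy above the separated molecules at B3LYP-D3(BJ)/def2-TZVP//B3LYP-D3(BJ)/def2-SVP in the gas phase. The blind forecast of 15.0 kcal/mol for the barrier in electronic energy above the separated molecules at B3LYP-D3(BJ)/def2-TZVP//B3LYP-D3(BJ)/def2-SVP in the gas phase lies 0.7 kcal/mol over the calculated value and counts as a hit. With the geometries unchanged, a better level, ωB97M-V/def2-TZVP, gives this step a barrier of 14.8 kcal/mol and a reaction energy of -14.5 kcal/mol.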